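The question is which bonds change in the step `O=[C:9]1N[CH2:8]1.N=[C:6]=[CH2:2]>>[H]/N=[C:6]1/[CH2:2][C:9](=O)N[CH2:8]1` and how high its barrier stands. In `O=[C:9]1N[CH2:8]1`, an aziridinone, C9 carries the carbonyl oxygen and is bonded to the ring nitrogen and to C8. C8 is a methylene carbon bonded to the same nitrogen, and that nitrogen bears one hydrogen. These three ring atoms make a three-membered ring. In `N=[C:6]=[CH2:2]`, a ketenimine, C6 holds a double bond to a nitrogen that bears one hydrogen and a second double bond to C2, a terminal methylene carbon. The steps of its class are taken from two public data sets and computed anew: those in which the same pattern of bonds between the same elements forms, breaks and changes in order.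

The labelled atoms C8 and C9 come from the aziridinone, and C6 and C2 come from the ketenimine. The new bond C8-C6 forms between the ring methylene carbon and the carbon that carries the imine nitrogen. The new bond C2-C9 forms between the terminal methylene carbon of the ketenimine and the carbonyl carbon. The ring bond C8-C9 breaks, while the bonds from the ring nitrogen to C8 and to C9 stay in place. C2-C6 drops to a single bond, and the double bond from C6 to its nitrogen stays. At the saddle point the reacting atoms C8, C6, C2 and C9 form a ring of four atoms. The product `[H]/N=[C:6]1\[CH2:8]N[C:9](=O)[CH2:2]1` holds a new five-membered lactam ring, made up of C6, C2, C9, the former aziridinone nitrogen and C8. In it, C9 bears its carbonyl oxygen and is bonded to C2, and C6 bears the imine group outside the ring and is bonded to C8.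

On geometries from B3LYP-D3(BJ)/def2-SVP throughout: electronic energies in the gas phase, with barriers from the separated molecules. 35.1 kcal/mol at M06-2X/def2-TZVP, 34.8 kcal/mol at ωB97M-V/def2-TZVP: this step's barrier moves by -0.3 kcal/mol between the two. The class's own record, 189 steps computed alike: a median move of +0.1 kcal/mol, eight of ten from -1.0 kcal/mol to +1.5 kcal/mol: this step lies inside that span. Between M06-2X/def2-TZVP and ωB97M-V/def2-TZVP the class's median move is small, +0.1 kcal/mol: on a next step of this class computed alike it is the allowance that counts: 1.4 kcal/mol around the barrier at M06-2X/def2-TZVP with the median added, as in eight of ten or more of these steps. For this step the sum is 35.2 kcal/mol and the barrier at ωB97M-V/def2-TZVP 34.8 kcal/mol: 0.4 kcal/mol apart, within the allowance; taken as it is, the barrier at M06-2X/def2-TZVP misses that at ωB97M-V/def2-TZVP by 0.3 kcal/mol; this step is itself among the 189 steps counted.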